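How high is the barrier for this step? We turn to the drawing, a copper boryl complex of an allylic amine. `[Cu:4]<-1(<-[CH:1](=[CH2:3]1)CNc1cc(Cl)c(C(=O)N2c3c(cccc3)CCCC2)cc1)(<-[P:5](C(C)(C)C)(C(C)(C)C)C)[B:2]1OC(C)(C(O1)(C)C)C>>[Cu:4](<-[P:5](C(C)(C)C)(C(C)(C)C)C)[C@@H:1]([CH2:3][B:2]1OC(C(C)(O1)C)(C)C)CNc1cc(c(C(N2c3c(cccc3)CCCC2)=O)cc1)Cl`. Arrows mark ligand atoms that lend electrons to the metal, and neighbouring carbons with arrows are held side-on as one unit. OrbMol v2 (a neural network potential) yielded both geometries and energies; OrbMol v2 aims to copy ωB97M-V/def2-TZVPD, and a small network trained at that level on like steps corrected energies and geometries alike.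

Let us read the board from the metal outward. In the starting complex Cu4 carries di-tert-butylmethylphosphine. Cu4 also carries B2, the boron of a pinacol boronate ring, whose oxygens both sit on boron and whose ring carbons carry the methyl groups. The alkene is C1 and C3, and C3 is a terminal methylene. C1 carries an aminomethyl arm, and the nitrogen of that arm sits on an aryl ring with a chlorine beside a carbonyl, which is the amide of a benzo-fused azepane. What happens here is the shift of a boryl group from copper to the end carbon of a bound alkene. In the drawing C3-B2 forms, and Cu4-B2 and Cu4-C3 break. In the final drawing, C1 is a stereocentre holding Cu4, a hydrogen, the aminomethyl arm and the methylene that now carries the boronate. The phosphine sits on Cu4 on both sides of the step.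

Now the open questions on the board. Does the boryl group have another carbon to go to? The direction of addition was set by the drawing and not chosen by the calculation, and the direction with Cu4 on C3 is not covered here. Does anything else in the molecule join in? No other reactive group of the molecule was examined. Which spin state do we assign? The complex was taken as a singlet throughout.

We take the copper-boron contact first. At the start Cu4-B2 is 2.04 Å, at the transition state 2.06 Å. Cu4-C3 goes from 2.00 Å through 1.99 Å at the saddle point to 2.97 Å. How far has the new bond formed at the saddle point? The saddle-point length of C3-B2 is left out, as the method fixes it less well. C3-B2 is 1.56 Å at the end. What happens to the alkene as boron arrives? C1-C3 runs from 1.39 Å at the start to 1.48 Å in the transition structure and to 1.54 Å at the end. At the start Cu4-C1 is 2.12 Å, at the saddle point 2.00 Å, at the end 1.96 Å. Does the phosphine keep its place on the metal? Cu4-P5 passes from 2.26 Å through 2.19 Å in the transition state to 2.23 Å.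

Now we turn to the energies. Counting starts at the first minimum, in gas-phase electronic energy. We write a barrier of 8.6 kcal/mol on the board. The barrier comes from a single initial conformer. Counted from the start, the final form is 25.6 kcal/mol lower.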